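I start with the drawing, and I take the chloro member first: `FC(F)(F)[C:6]([CH:7]=[C:3]=[O:5])=[O:8].Cl[C:4]#[CH:10]>>FC(F)(F)[c:6]1[cH:7][c:3](=[O:5])[c:4](Cl)[cH:10][o:8]1`. On the left stands `[O:5]=[C:3]=[CH:7][C:6](=[O:8])C(F)(F)F`. C6 carries a trifluoromethyl group and the carbonyl oxygen O8. C7 bears one hydrogen and joins C6 to the ketene carbon C3. C3 holds O5. On the right stands `[CH:10]#[C:4]Cl`. C10 is the terminal alkyne carbon and keeps its hydrogen. C4 carries the chlorine. That is the whole neighbourhood of the reacting atoms.

Now I commit to the bonds. O8-C10 forms. C3-C4 forms. C6-C7 rises to a double bond. O8-C6 drops to a single bond. C7-C3 drops to a single bond. C4-C10 drops from a triple to a double bond. The product is `O=c1cc(C(F)(F)F)occ1Cl`, and its ring has six members.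

What changes along the series? The first molecule stays the same in all five members. Only the alkyne changes. Besides the chloro alkyne I have `[CH:10]#[C:4]c1ccc(F)cc1`, `[CH:10]#[C:4]C(F)(F)F`, `[CH:10]#[C:4][Si](C)(C)C` and `[CH:10]#[C:4]C`. The varied group sits directly on C4, a reacting atom, and C10 keeps its hydrogen every time. I sort the groups by the atom that touches C4. Three attach through carbon: the 4-fluorophenyl group through a ring carbon, and the trifluoromethyl and methyl groups through their own carbons. The chloro group attaches through chlorine. The trimethylsilyl group attaches through silicon.

From the structures alone, what order of barriers could one reach? The forecaster reasoned that the first molecule would be strongly poor in electrons. It reasoned that the highest occupied orbital of the alkyne would set the barrier. The forecaster expected that positive character would collect at C10 at the transition state. The forecaster reasoned that the silicon-carbon bonds at C4 would help that centre directly and that silicon would also raise the occupied orbital of the alkyne. The trimethylsilyl member should therefore have the lowest barrier. The 4-fluorophenyl group should conjugate with the alkyne and, the forecaster mistakenly assumed, spread the charge; in fact that conjugation can spread a charge on C4, but not one on C10. On the forecaster's premise, the para fluorine should offset the ring's effect only mildly, and that would place this member second. The methyl group would be a modest donor with no extended conjugation, and it should come third. The forecaster judged that chlorine would lower the alkyne orbital and give little back through its lone pairs. That would put the chloro barrier above the methyl one. The trifluoromethyl group was expected to be purely withdrawing, and it should give the highest barrier of all.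

Time to test that. Before any energy I fix the convention: barriers are counted from the separated molecules; unless something else is named they are given in electronic energy, in the gas phase, at ωB97M-V/def2-TZVP//B3LYP-D3(BJ)/def2-SVP.

The blind forecast that the barriers would rise in the order the trimethylsilyl member, the 4-fluorophenyl member, the methyl member, the chloro member and the trifluoromethyl member does not hold: in rising order of the barrier in electronic energy above the separated molecules at ωB97M-V/def2-TZVP//B3LYP-D3(BJ)/def2-SVP in the gas phase: the trimethylsilyl member, 17.4 kcal/mol; the trifluoromethyl member, 21.3 kcal/mol; the methyl member, 22.8 kcal/mol, and the 4-fluorophenyl member, 23.7 kcal/mol, about the same; the chloro member, 25.0 kcal/mol.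

The series spans a range of 7.6 kcal/mol between the lowest and the highest value of the barrier in electronic energy above the separated molecules at ωB97M-V/def2-TZVP//B3LYP-D3(BJ)/def2-SVP in the gas phase in the series. Beside it stands a range of 7.7 kcal/mol between the lowest and the highest value of the barrier in electronic energy above the separated molecules at B3LYP-D3(BJ)/def2-SVP in the gas phase in the series.

I turn to the energy of the whole reaction. In rising order of the reaction energy in electronic energy between the separate, relaxed molecules of the two sides at ωB97M-V/def2-TZVP//B3LYP-D3(BJ)/def2-SVP in the gas phase: the trifluoromethyl member, -60.0 kcal/mol, and the chloro member, -59.9 kcal/mol, about the same; the methyl member, -56.3 kcal/mol; the 4-fluorophenyl member, -54.8 kcal/mol; the trimethylsilyl member, -52.4 kcal/mol.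

Does the reaction energy go along with the barrier here?

Among the five members, in six of the eight pairs that differ in both, the lower barrier in electronic energy above the separated molecules at ωB97M-V/def2-TZVP//B3LYP-D3(BJ)/def2-SVP in the gas phase goes with the higher reaction energy between the separate, relaxed molecules of the two sides, in the other two with the lower; in one further pair the barrier differs though the reaction energy does not.

The distances at the transition state come next. I begin with C3-C4. Across the optimised structures, in rising order of the length of C3-C4 at the transition state: the trimethylsilyl member, 2.04 Å; the methyl member, 2.08 Å; the 4-fluorophenyl member, 2.13 Å; the trifluoromethyl member, 2.18 Å, and the chloro member, 2.19 Å, about the same.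

Does the C3-C4 distance at the transition state go along with the barrier?

Among the five members, in six of the eight pairs that differ in both, the lower barrier in electronic energy above the separated molecules at ωB97M-V/def2-TZVP//B3LYP-D3(BJ)/def2-SVP in the gas phase goes with the shorter C3-C4 distance at the transition state, in the other two with the longer; in one further pair the barrier differs though that distance does not.

The other forming bond is O8-C10. Again across the optimised structures, in rising order of the length of O8-C10 at the transition state: the 4-fluorophenyl member, 2.10 Å, and the trifluoromethyl member, 2.10 Å, about the same; the chloro member, 2.14 Å; the methyl member, 2.21 Å; the trimethylsilyl member, 2.28 Å.

Does this distance go along with the barrier?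

Among the five members, in five of the eight pairs that differ in both, the lower barrier in electronic energy above the separated molecules at ωB97M-V/def2-TZVP//B3LYP-D3(BJ)/def2-SVP in the gas phase goes with the longer O8-C10 distance at the transition state, in the other three with the shorter: the two do not go one way together; in one further pair the barrier differs though that distance does not.

I turn to bond orders. By bond order is meant the Wiberg bond order in the IAO basis, at B3LYP-D3(BJ)/def2-SVP.

I take the trimethylsilyl member now. O8-C10 has covered 13% of the way to its product bond order at the transition state of the trimethylsilyl member, and C3-C4 has covered 34% of the way to its product bond order. At the transition state of the trimethylsilyl member, O8-C10 is less advanced than C3-C4.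

Then the methyl member. O8-C10 has covered 17% of the way to its product bond order at the transition state of the methyl member, and C3-C4 has covered 33% of the way to its product bond order. C3-C4 is further along than O8-C10 at the transition state of the methyl member.

The chloro member comes next. On average the two forming bonds stand at 23% of their change in bond order at the transition state of the chloro member. Then the 4-fluorophenyl member. On average the two forming bonds stand at 26% of their change in bond order at the transition state of the 4-fluorophenyl member. Then the trifluoromethyl member. On average the two forming bonds stand at 24% of their change in bond order at the transition state of the trifluoromethyl member.

How evenly do the two forming bonds move at each transition state? The calculation assigns a synchronicity of 0.85 at the transition state of the chloro member, a synchronicity of 0.87 at the transition state of the 4-fluorophenyl member and a synchronicity of 0.91 at the transition state of the trifluoromethyl member. Beside those stand a synchronicity of 0.68 at the transition state of the methyl member and a synchronicity of 0.57 at the transition state of the trimethylsilyl member.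

Where does the transition state sit on the path? The transition state is early in all five members.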